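Start with the two open chains as drawn. The amino member is `C[C:3](/[CH:8]=[CH:2]\N)=[CH:6]\N` and the methyl member is `C/[CH:6]=[C:3](C)/[CH:8]=[CH:2]\N`. In each chain C3 carries a methyl group and C2 carries an amino group. The one difference lies on C6, which bears an amino group in one chain and a methyl group in the other.

What has to happen? The two chain ends meet, and C2-C6 forms. The product, `C[C:3]1=[CH:8][C@@H:2](N)[C@H:6]1N` or `C[C:3]1=[CH:8][CH:2](N)[CH:6]1C`, holds a ring of four carbon atoms. C3-C6 drops to a single bond, C3-C8 rises to a double bond, and C8-C2 drops to a single bond. The varied group therefore sits directly on an atom that gains a bond.

What would one expect from the structures alone? The forecaster reasoned that a lone pair on a reacting carbon could overlap with the developing bond and stabilise the twisted arrangement at the saddle point. It reasoned that a methyl group on that carbon would offer no such interaction. The forecaster thought that added conjugation in the open chain with two amino ends would cancel part of this gain. It also thought that bringing two such ends close would bring some repulsion. It judged the two groups alike in size and expected the amino member to have the lower barrier.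

For the energies, the level is ωB97M-V/def2-TZVP//B3LYP-D3(BJ)/def2-SVP in the gas phase and the energies are given in electronic energy, unless something else is named; a barrier is counted from the minimum at the reactant end of the path. On the order of the two barriers, the blind forecast that the amino member would have the lower barrier holds: the barrier in electronic energy above the minimum at the reactant end of the path at ωB97M-V/def2-TZVP//B3LYP-D3(BJ)/def2-SVP in the gas phase for the methyl member, 49.9 kcal/mol, is higher than that for the amino member, 43.8 kcal/mol. The size of the difference is the second matter: the blind forecast of 3.0 kcal/mol for the gap by which the amino member would lie below the other, both barriers taken in electronic energy above the minimum at the reactant end of the path at ωB97M-V/def2-TZVP//B3LYP-D3(BJ)/def2-SVP in the gas phase, came out 3.1 kcal/mol too small. In the calculation, the barrier in electronic energy above the minimum at the reactant end of the path at ωB97M-V/def2-TZVP//B3LYP-D3(BJ)/def2-SVP in the gas phase of the amino member lies 6.1 kcal/mol below that of the methyl member.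

How far has the new bond come at each saddle point? Here charges are IAO charges and bond orders are Wiberg bond orders in the IAO basis, at B3LYP-D3(BJ)/def2-SVP. For the closing bond, the share of its change in bond order that C2-C6 has made at the transition state of the methyl member, 49%, and the share of its change in bond order that C6-C2 has made at the transition state of the amino member, 49%, are about the same. As to position on the path, the transition state is central in both members.

Where does each step end? The computed end points say that the reaction energy in electronic energy between the minima at the two ends of the path at ωB97M-V/def2-TZVP//B3LYP-D3(BJ)/def2-SVP in the gas phase for the methyl member, 9.6 kcal/mol, is lower than that for the amino member, 11.6 kcal/mol.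

What charge sits on the carbon that carries the varied group? According to the population analysis, the charge on C6 at the transition state of the methyl member, -0.17 e, is more negative than that at the transition state of the amino member, -0.05 e.

That leaves the other chain end, which bears an amino group in both members. For that atom, the charge on C2 at the transition state of the amino member, -0.05 e, is more negative than that at the transition state of the methyl member, 0.01 e.

Which charge at the transition state goes with the barrier in this pair?

In this pair the lower barrier in electronic energy above the minimum at the reactant end of the path at ωB97M-V/def2-TZVP//B3LYP-D3(BJ)/def2-SVP in the gas phase goes with the more negative charge on C2 at the transition state.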